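`CCC[CH-:1][S@@+:7](C)[C:5](C)(C)[CH3:3]>>CCC[CH2:1][S:7]C.C[C:5](C)=[CH2:3]`

`C[S@+:7]([CH-:1]c1ccco1)[C:5](C)(C)[CH3:3]>>C[S:7][CH2:1]c1ccco1.C[C:5](C)=[CH2:3]`

Each of the two reactions drawn here, read from left to right, is an alpha',beta elimination of a free sulfonium ylide over five centres, the ylide carbon taking the beta hydrogen, giving an alkene and a sulfide.

The single change between the two structures is the group on C1, an atom that gains a bond: a propyl group in the propyl member, a 2-furyl group in the 2-furyl member. The 2-furyl group is a five-membered ring of four carbons and one oxygen. It is joined to C1 through the ring carbon next to the oxygen. Everything else in the two reactants is the same. In each, C1 carries the formal negative charge and is bonded to S7, which carries the formal positive charge. S7 also bears a methyl group and a tert-butyl group, the latter attached through its central carbon, C5. C3 is one of the methyl carbons on C5, and H3 is one of its hydrogens. In both reactions H3-C1 forms, while H3-C3 and C5-S7 break. C3-C5 rises to a double bond. The alkene product, isobutene, is common to both members. In the sulfide product, S7 remains bonded to its methyl group and to C1, which now holds the former H3 beside the propyl group or the 2-furyl group.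

One set of geometries, from B3LYP-D3(BJ)/def2-SVP, serves both levels; the numbers compared are electronic energies in the gas phase; which barrier is the lower is said only for gaps over 1.0 kcal/mol; the two barriers have the same kind of zero: the reactant at its lowest located minimum.

The propyl member's barrier stands at 9.2 kcal/mol and the 2-furyl member's at 14.1 kcal/mol at B3LYP-D3(BJ)/def2-SVP: the propyl member has the lower barrier, by 4.9 kcal/mol.

The propyl member comes to a barrier of 18.9 kcal/mol at ωB97M-V/def2-TZVP, the 2-furyl member to one of 23.7 kcal/mol: the two lie 4.8 kcal/mol apart, and the propyl member has the lower barrier.

The change from B3LYP-D3(BJ)/def2-SVP to ωB97M-V/def2-TZVP moves the propyl member's barrier by +9.7 kcal/mol and the 2-furyl member's by +9.6 kcal/mol; the gap, the 2-furyl member's barrier less the propyl member's, goes from +4.9 kcal/mol to +4.8 kcal/mol: a move of 0.1 kcal/mol.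

Over 40 counted pairs, made of 33 reactions of this class, a single barrier moves by a median of 9.7 kcal/mol, the gap of a pair by a median of 0.8 kcal/mol, signs left aside; eight of ten gaps stay within 1.2 kcal/mol; where the gap is called at B3LYP-D3(BJ)/def2-SVP, in 24 pairs, the order holds at ωB97M-V/def2-TZVP in 21, turns in none and is too close to call in 3; the count takes in this pair too.

Where a further pair of the class comes in, the gap at B3LYP-D3(BJ)/def2-SVP carries over to ωB97M-V/def2-TZVP as it is, within 1.2 kcal/mol in eight cases of ten; a single barrier is another matter: its median move, 9.7 kcal/mol, is at least twice the gap's, 0.8 kcal/mol; these numbers leave aside how near either level comes to the truth.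

Worked on this pair: a move of 0.1 kcal/mol, within the allowance of 1.2 kcal/mol; the propyl member has the lower barrier at B3LYP-D3(BJ)/def2-SVP and at ωB97M-V/def2-TZVP alike: the order holds.

How often such an estimate holds was counted on some computed cases of the class; for further cases it may hold less often.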